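Question: for the ring-forming addition `Clc1cccc([C:1]#[N+:5][O-:6])c1.C[C:8](F)=[CH2:2]>>C[C@@:8]1(F)[C:1](c2cccc(Cl)c2)=[N:5][O:6][CH2:2]1`, how high is the barrier at the level of the geometry, and what do the other levels give on the same set of optimised structures?

Answer. Read the drawn structures before any energy. In `Clc1cccc([C:1]#[N+:5][O-:6])c1` the carbon C1 is attached to a chlorophenyl ring and is triply bonded to N5, which bears a positive formal charge; N5 is bonded to O6, which bears a negative formal charge. In `C[C:8](F)=[CH2:2]` the carbon C8 bears a methyl group and a fluorine atom, and C2 is an unsubstituted methylene end. The product `C[C@@:8]1(F)[C:1](c2cccc(Cl)c2)=[N:5][O:6][CH2:2]1` shows what has to happen. C1-C8 forms and O6-C2 forms, so two new bonds join the two molecules. C1-N5 drops to a double bond and C8-C2 drops to a single bond. C8 ends with four different neighbours: methyl, fluorine, C1 and C2. At the saddle point the reacting atoms form a ring of five atoms.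

Two questions are open. How high is the saddle point above the two molecules? How does that number differ from one level to the next, when all structures stay as optimised?

A convention comes before the energies: the level is B3LYP-D3(BJ)/def2-SVP in the gas phase and the energies are given in electronic energy, unless something else is named; a barrier is counted from the separated molecules. The search for the saddle point yields a barrier of 13.4 kcal/mol in electronic energy above the separated molecules at B3LYP-D3(BJ)/def2-SVP in the gas phase. The product side is described by a -40.6 kcal/mol reaction energy in electronic energy between the separate, relaxed molecules of the two sides at B3LYP-D3(BJ)/def2-SVP in the gas phase.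

Now the single points, level by level. The next level on the list yields a barrier of 17.0 kcal/mol in electronic energy above the separated molecules at B3LYP-D3(BJ)/def2-TZVP//B3LYP-D3(BJ)/def2-SVP in the gas phase. As for the shift, in electronic energy in the gas phase, the change from B3LYP-D3(BJ)/def2-SVP to B3LYP-D3(BJ)/def2-TZVP//B3LYP-D3(BJ)/def2-SVP raises the barrier, counted from the separated molecules, by 3.6 kcal/mol. Its companion number is a -35.5 kcal/mol reaction energy in electronic energy between the separate, relaxed molecules of the two sides at B3LYP-D3(BJ)/def2-TZVP//B3LYP-D3(BJ)/def2-SVP in the gas phase.

The third level has a barrier of 14.1 kcal/mol in electronic energy above the separated molecules at PBE0-D3(BJ)/def2-SVP//B3LYP-D3(BJ)/def2-SVP in the gas phase. Here in electronic energy in the gas phase, the change from B3LYP-D3(BJ)/def2-SVP to PBE0-D3(BJ)/def2-SVP//B3LYP-D3(BJ)/def2-SVP moves the barrier, counted from the separated molecules, by 0.7 kcal/mol, which counts as about the same. The fourth level comes to a barrier of 17.0 kcal/mol in electronic energy above the separated molecules at PBE0-D3(BJ)/def2-TZVP//B3LYP-D3(BJ)/def2-SVP in the gas phase. For this one, in electronic energy in the gas phase, the change from B3LYP-D3(BJ)/def2-SVP to PBE0-D3(BJ)/def2-TZVP//B3LYP-D3(BJ)/def2-SVP raises the barrier, counted from the separated molecules, by 3.6 kcal/mol.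

The fifth level remains, with a barrier of 21.2 kcal/mol in electronic energy above the separated molecules at ωB97X-D/def2-TZVP//B3LYP-D3(BJ)/def2-SVP in the gas phase. Against the geometry's own level, in electronic energy in the gas phase, the change from B3LYP-D3(BJ)/def2-SVP to ωB97X-D/def2-TZVP//B3LYP-D3(BJ)/def2-SVP raises the barrier, counted from the separated molecules, by 7.8 kcal/mol. Outside that comparison, ωB97M-V/def2-TZVP, which benchmarks usually find more accurate, gives this step a barrier of 18.8 kcal/mol and a reaction energy of -46.7 kcal/mol on the same geometries.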